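A: Start with the two rings as drawn, `O=[C:6]1[CH2:7][CH:4]=[CH:3][C@H:2](C2CCCC2)[O:5]1` and `O=[C:6]1[CH2:7][CH:4]=[CH:3][C@@H:2](c2c(F)c(F)c(F)c(F)c2F)[O:5]1`. Both are six-membered lactones. C2 carries the varied group, cyclopentyl in one and pentafluorophenyl in the other, and it also carries the ring oxygen O5. C3 stands next to it and belongs to the ring's double bond.

B: Which bonds change?

A: C2-O5 breaks and C7-C6 breaks. Carbon dioxide leaves and a diene stays behind. C3-C2, C7-C4 and C6-O5 each rise to a double bond, and C4-C3 drops to a single bond. The varied group therefore sits on an atom that loses a bond.

B: What would one expect from the structures alone?

A: The forecaster expected an allylic fragment to develop at C2 as C2-O5 stretches. The pentafluorophenyl ring should overlap with that fragment, and the cyclopentyl group could not conjugate with it. It reasoned that this stabilization would appear mostly in the transition state and the product, and not in the reactant. The forecaster thought the five fluorines would trim this advantage and leave part of it. It expected the pentafluorophenyl member to have the lower barrier and guessed the size of the gap.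

B: Now the barriers.

A: Barriers are counted from the reactant at its lowest located minimum; unless something else is named they are given in electronic energy, in the gas phase, at ωB97M-V/def2-TZVP//B3LYP-D3(BJ)/def2-SVP. The blind forecast that the pentafluorophenyl member would have the lower barrier holds: the barrier in electronic energy above the reactant at its lowest located minimum at ωB97M-V/def2-TZVP//B3LYP-D3(BJ)/def2-SVP in the gas phase for the cyclopentyl member, 42.5 kcal/mol, is higher than that for the pentafluorophenyl member, 40.4 kcal/mol.

B: And the gap?

A: The barrier in electronic energy above the reactant at its lowest located minimum at ωB97M-V/def2-TZVP//B3LYP-D3(BJ)/def2-SVP in the gas phase of the pentafluorophenyl member lies 2.1 kcal/mol below that of the cyclopentyl member. The blind forecast of 2.0 kcal/mol for the gap by which the pentafluorophenyl member would lie below the other, both barriers taken in electronic energy above the reactant at its lowest located minimum at ωB97M-V/def2-TZVP//B3LYP-D3(BJ)/def2-SVP in the gas phase, came out 0.1 kcal/mol too small, which counts as a hit.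

B: Let us go to the transition states, beginning at the changed carbon. What of C2-O5?

A: The bond orders are of Wiberg's kind, in the IAO basis and the charges are IAO charges, at B3LYP-D3(BJ)/def2-SVP. The optimised structures show C2-O5 measuring 2.23 Å at the transition state of the cyclopentyl member and C2-O5 measuring 2.20 Å at the transition state of the pentafluorophenyl member.

B: And C7-C6, with the other reacting atoms?

A: The two members are about the same in the C7-C6 distance, the charge on C7, the charge on O5 and the charge on C6, all at the transition state.

B: How do the two breaking bonds stand against each other in each member?

A: At the transition state of the cyclopentyl member, C2-O5 is further along than C7-C6. Likewise, at the transition state of the pentafluorophenyl member, C2-O5 is further along than C7-C6. Along the path, the transition state is central in both members.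

B: What charge sits on C2?

A: The charge on C2 at the transition state of the pentafluorophenyl member, 0.03 e, is more negative than that at the transition state of the cyclopentyl member, 0.07 e.

B: Where does the step end?

A: The reaction energy in electronic energy between the separate, relaxed molecules of the two sides at ωB97M-V/def2-TZVP//B3LYP-D3(BJ)/def2-SVP in the gas phase for the pentafluorophenyl member, -1.8 kcal/mol, is lower than that for the cyclopentyl member, 3.7 kcal/mol.

B: And the barriers at the other level?

A: The barrier in electronic energy above the reactant at its lowest located minimum at B3LYP-D3(BJ)/def2-SVP in the gas phase for the pentafluorophenyl member, 33.4 kcal/mol, is lower than that for the cyclopentyl member, 36.9 kcal/mol.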